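Which bonds have to be made and broken in `CS(=O)(=O)[C-:8]([N+:6](C)=[CH2:9])[C:3](C)=[O:5]>>CS(=O)(=O)[C:8]1=[C:3](C)[O:5][CH2:9][N:6]1C`?

The step drawn here, read from left to right, is a ring closure of an acyl azomethine ylide to a 4-oxazoline.

What stands on the left? An open chain. N6 is double-bonded to the methylene carbon C9 and carries a formal positive charge, while C8, its other reacting neighbour, carries a formal negative charge. C3 is a carbonyl carbon, with O5 as its oxygen, and it is joined to C8 by a single bond.

What stands on the right? A five-membered ring made of O5, C9, N6, C8 and C3, with neither formal charge left. The two charges on the left cancel over the molecule, and both sides hold one molecule of the same atoms.

Which bonds change? C9-O5 is the one new bond, and it closes the ring. No link between two atoms is lost outright; what goes is a double bond at two places. C3-O5 drops to a single bond. N6-C9 drops to a single bond. C8-C3 rises to a double bond, which lies inside the ring.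

What sits at the reacting atoms? The methylsulfonyl group stands on C8. C3 bears a methyl group, and N6 bears another. C9 has two hydrogens.

Both reaction energies are differences between the reactant and the product, each at its lowest located minimum, product side less reactant side; the class is one in which one molecule becomes another; a single level serves throughout, B3LYP-D3(BJ)/def2-SVP in the gas phase, for geometries and harmonic frequencies too; each species counts as an ideal gas at 1 atm, 298.15 K; what is called the entropy term is minus the temperature times the change of entropy: plus where entropy is lost, minus where it is gained.

In electronic energy the reaction energy is -12.3 kcal/mol, in free energy -10.1 kcal/mol: this step's correction comes to +2.2 kcal/mol.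

+1.2 kcal/mol is the entropy term by itself: with the count of molecules unchanged, translation carries over and rotation nearly so; beside the entropy term stands +1.0 kcal/mol of zero-point energy and thermal enthalpy.

Class aside, over 17,607 computed steps in which one molecule becomes another, none larger than 26 non-hydrogen atoms, the median correction is +0.1 kcal/mol, four in five from -1.6 kcal/mol to +3.1 kcal/mol; so the rule by the count of molecules reads, for a step of no known class: its electronic reaction energy unchanged, with 3.0 kcal/mol as the margin.

For the 55 steps counted in this class alone the correction has a median of +1.3 kcal/mol and spans +0.8 kcal/mol to +1.8 kcal/mol in four cases of five; this step's own correction lies over that range.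

The class's own rule puts the reaction energy in free energy of a further step of the class at its electronic reaction energy plus 1.3 kcal/mol, margin 0.5 kcal/mol (how far that range reaches from its median: at least four in five of the counted steps stay within that margin); what the margin covers is the correction's spread, not the error of a reaction energy.

This step by the count of molecules: -12.3 kcal/mol unchanged, against -10.1 kcal/mol from the calculation, a gap of 2.2 kcal/mol, inside the count's margin of 3.0 kcal/mol.

With the class's median instead, -12.3 kcal/mol plus 1.3 kcal/mol makes -11.0 kcal/mol, 0.9 kcal/mol away from the computed -10.1 kcal/mol, outside the class's margin of 0.5 kcal/mol; on this step the class's rule is the closer of the two.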